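`CC(=O)[CH:9]=[N+:5]=[N-:4].CCS(=O)(=O)[C:7]#[N:2]`

Notes for later. An acetyl group and one hydrogen sit on C9, the carbon end of the chain C9, N5, N4, and an ethylsulfonyl group sits on C7, the carbon of the cyano group, with sulfur bonded directly to C7.

The step as drawn: `CC(=O)[CH:9]=[N+:5]=[N-:4].CCS(=O)(=O)[C:7]#[N:2]>>CCS(=O)(=O)[C:7]1=[N:2][N:4]=[N:5][C@H:9]1C(C)=O`.

The step drawn here, read from left to right, is a 1,3-dipolar cycloaddition of a diazo compound to a nitrile.

The left side has two molecules. The first, `CC(=O)[CH:9]=[N+:5]=[N-:4]`, is the diazo compound, with a formal plus charge on N5 and a formal minus charge on N4. The second, `CCS(=O)(=O)[C:7]#[N:2]`, is the nitrile, with C7 triple-bonded to N2. The right side has one molecule, `CCS(=O)(=O)[C:7]1=[N:2][N:4]=[N:5][C@H:9]1C(C)=O`, with no formal charges and a five-membered ring running C7, N2, N4, N5, C9 and back to C7. Two bonds form: C9-C7 is a new bond between the two carbons, and N4-N2 is a new bond between the end nitrogen of the chain and the nitrile nitrogen. No drawn bond breaks outright. C9-N5 drops to a single bond. C7-N2 is drawn triple in the nitrile and double in the product. C9 ends up with four different substituents (hydrogen, the acetyl group, N5 and C7) and is drawn as a stereocentre of one configuration. C7 ends up with sulfur, N2 and C9 as its neighbours.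

A reaction energy is the difference between the separate, relaxed molecules of the two sides; the geometries come from B3LYP-D3(BJ)/def2-SVP and stay the same at both levels; the energies are electronic, in the gas phase.

For this step the calculation gives a reaction energy of -8.9 kcal/mol at M06-2X/def2-TZVP and of -13.2 kcal/mol at ωB97M-V/def2-TZVP; that is a shift of -4.3 kcal/mol.

Within the class, over 63 counted steps, the median shift is -4.5 kcal/mol, with eight of ten between -5.3 kcal/mol and -3.9 kcal/mol; this step is among those counted and lies inside that span.

As to a further step of the class, the reaction energy at ωB97M-V/def2-TZVP is estimated as the one at M06-2X/def2-TZVP less 4.5 kcal/mol, usually to within 0.8 kcal/mol, that span's farthest reach from its median; what the margin covers is the shift's spread among the counted steps, not the error of either level.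

For this step the rule yields -8.9 kcal/mol less 4.5 kcal/mol, that is -13.4 kcal/mol, against -13.2 kcal/mol at ωB97M-V/def2-TZVP; 0.2 kcal/mol apart, inside the margin.

How often such an estimate holds was counted on some computed cases of the class; for further cases it may hold less often.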